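Notes on this step, beginning with the groups at the reacting atoms. The carbene `[F:7][C:4][F:9]` is three atoms in all: C4 with F7 and F9 on it. As drawn, C4 has two bonds, no hydrogen and no formal charge. The alkyne `Fc1ccccc1[C:8]#[C:6]C(F)(F)F` has its triple bond between C8 and C6, and neither of these carbons carries hydrogen. C8 bears a benzene ring, and that ring has a fluorine on the ring carbon right next to the point of attachment. C6 bears a trifluoromethyl group. The right-hand side is `Fc1ccccc1[C:8]1=[C:6](C(F)(F)F)[C@:4]1([F:7])[F:9]`.

As drawn, from left to right, this step is an addition of a singlet carbene to an alkyne (a cyclopropene forms).

Two molecules go in, one comes out, and no atom is lost. Two bonds form, C4-C8 and C4-C6, and both of them start from the same carbon of the carbene, one to each end of the alkyne. C8-C6 is drawn triple on the left and double on the right. What is new in the product is a three-membered ring made of C4, C8 and C6, with the double bond C8-C6 as one of its sides. C4 now has four single bonds, to F7, F9, C8 and C6. C8 now bears the fluorinated benzene ring and C4, and C6 bears the trifluoromethyl group and C4, each as a ring carbon of the double bond.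

Both barriers count from the separated molecules, at B3LYP-D3(BJ)/def2-SVP in the gas phase, with geometries and harmonic frequencies of that level; in this class two molecules meet at the saddle point. At absolute zero the vibrations still hold energy, the zero-point energy; its change up to the saddle point corrects the electronic barrier. This step's barrier: 5.7 kcal/mol in electronic energy, 6.5 kcal/mol with zero-point energy; the correction is +0.8 kcal/mol. In the 94 steps counted for this class the median correction is +0.8 kcal/mol, four in five from +0.6 kcal/mol to +0.9 kcal/mol; this step's correction lies inside that range. The rule to carry over: electronic barrier plus 0.8 kcal/mol gives the barrier with zero-point energy, within 0.2 kcal/mol for at least four in five counted steps. On this step the rule predicts 6.5 kcal/mol, the calculation finds 6.5 kcal/mol, 0.0 kcal/mol away, inside the margin. With the geometries unchanged, a better level, ωB97M-V/def2-TZVP, gives this step an electronic barrier of 13.2 kcal/mol.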